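Start at the reactant end of the path, before any bond has started to change: a single neutral molecule, `O=c1onc(-c2ccc(C3OCCO3)nc2)o1`, with no formal charge on any atom. The step as drawn is `O=[c:6]1[o:2][n:4][c:8](-[c:7]2ccc(C3OCCO3)nc2)[o:1]1>>O=[C:6]=[O:2].c1c[c:7]([N:4]=[C:8]=[O:1])cnc1C1OCCO1`. As drawn, from left to right, this step is a loss of carbon dioxide from a dioxazolone to an isocyanate (the Lossen type).

Now the reactant, atom by atom. The dioxazolone is a five-membered ring. Going round it: C6, O2, N4, C8, O1, then back to C6. C6 is the carbonyl carbon: it carries the exocyclic oxygen and is bonded to both ring oxygens, O1 and O2. N4 sits between O2 and C8 and bears no substituent and no hydrogen. C8 is bonded to N4 and O1, and its third neighbour is C7, the one group on the dioxazolone.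

C7 belongs to a pyridine ring. Its two ring neighbours are both carbons bearing hydrogen, and one of them stands next to the ring nitrogen. Para to C7 sits the carbon that carries the acetal, a five-membered ring with two oxygens in it. That acetal and the pyridine ring come through unchanged on the product side, so neither has a bond on the list of changes.

Then the bonds. Three bonds break and one forms. C7-C8 breaks and C7-N4 is the new bond, so the pyridine carbon leaves C8 and ends up on the nitrogen. N4-O2 breaks, and C6-O1 breaks. These two cuts open the dioxazolone at two places and free C6 with O2 and the exocyclic oxygen. O2-C6 rises to a double bond, which gives `O=C=O`. C8-O1 rises to a double bond as well. N4 and C8 stay joined, so the remaining atoms of the old ring make up the isocyanate group on C7, and the second product is `O=C=Nc1ccc(C2OCCO2)nc1`. One molecule goes in, two come out, and the atoms of the pyridine and the acetal keep their connections throughout.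

Energies are electronic, at B3LYP-D3(BJ)/def2-SVP in the gas phase, counted from the minimum at the reactant end of the path; how far a bond has come means the share made of its change in Wiberg bond order between the path's two ends. 41.7 kcal/mol is the barrier, -46.9 kcal/mol the reaction energy. The saddle point in numbers: C7-N4 2.15 Å (bond order 0.16), C7-C8 1.53 Å (bond order 0.85), N4-O2 1.92 Å (bond order 0.36) and C6-O1 2.15 Å (bond order 0.19). On the mean the four forming and breaking bonds have come 45% of their way at the saddle point; the 65 steps of its class computed alike show a median of 45%, eight of ten between 44% and 46%: this step lies at that median. Of these steps the half with a reaction energy of -46.0 kcal/mol or under has its saddle points at a median of 45%, the other half at 46%: within a point of each other: in this class the two halves do not part; this step is of the more downhill half. Beside two other classes computed alike, from the most downhill on, each with its median reaction energy and the median of how far the bonds have come at its saddle points: this step's class, 65 steps: -46.0 kcal/mol, 45%; a Claisen-type [3,3]-sigmatropic rearrangement of an allyl vinyl or allyl aryl ether, sulfide or amine, 2,117 steps: -16.3 kcal/mol, 44%; a 1,5-shift of an acyl group between the two oxygens of an enol ester of a 1,3-dicarbonyl compound, 73 steps: +0.3 kcal/mol, 50%. A next step of this step's class has one point to allow for around the class's median: eight of ten or more of its steps keep within that.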